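What sits on the reacting atoms? The reactant `C[CH:5](O)[CH:7](O)[OH:4]` is propane-1,1,2-triol, a chain of three carbons. C7, at one end, carries two hydroxyl groups and a hydrogen, and the hydroxyl group of O4 holds H4. C5, its neighbour, carries a hydroxyl group, a hydrogen and a methyl group.

What does the step make of this one molecule? Written with its labels, the step is `C[CH:5](O)[CH:7](O)[OH:4]>>O[CH:7]=[O:4].C[CH2:5]O`.

In this step a carbon-hydrogen bond forms, a carbon-carbon bond breaks, a hydrogen-oxygen bond breaks and a carbon-oxygen single bond becomes a double bond; the steps of its class, steps that start from one molecule, taken from two public data sets and computed anew, all share this pattern of bonds between the same elements.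

The sorting looks at the changing bonds and at which of them share an atom, at nothing beyond in the molecule; the members hold up to 10 non-hydrogen atoms.

Which bonds change, and between which atoms? O4-H4 breaks, and H4 is the hydrogen of C5-H4, which forms. C7-C5 breaks, which parts the chain between the two carbons that bear oxygen. C7-O4 rises to a double bond.

What links these four changes? Each of C5, H4, O4 and C7 stands in two of the changing bonds, and at the saddle point these reacting atoms form a ring of four atoms.

What is new in the products? Formic acid, `[O:4]=[CH:7]O`, holds the double bond C7-O4, with the other hydroxyl group and the hydrogen on C7. O4 bears no hydrogen there and is the carbonyl oxygen. Ethanol, `C[CH2:5]O`, holds the new bond C5-H4 where the bond to C7 stood.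

B3LYP-D3(BJ)/def2-SVP for energies, geometries and harmonic frequencies alike, an ideal gas at 298.15 K and 1 atm; in this class one molecule passes through the saddle point, and barriers count from the minimum at the reactant end of the path. A free energy of activation holds more than the electronic barrier: the changes in zero-point energy and thermal enthalpy, and the entropy change times minus the temperature. This step's barrier: 83.4 kcal/mol in electronic energy, 77.8 kcal/mol in free energy; the correction is -5.6 kcal/mol. Taken alone the entropy term amounts to -0.7 kcal/mol; with one molecule, translation is kept and rotation nearly so, and what changes is vibration. Four in five of 191 counted steps of the class show a correction from -6.4 kcal/mol to -3.9 kcal/mol, median -5.2 kcal/mol; this step's correction lies inside that range. Taking 5.2 kcal/mol off the electronic barrier of each of these steps gave the one in free energy to within 1.3 kcal/mol in at least four cases in five: the margin to keep. Checked on this step itself: 78.2 kcal/mol from the rule, 77.8 kcal/mol from the calculation, a distance of 0.4 kcal/mol, inside the margin.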